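`N#C[C:7]#[N+:9][O-:8].CO[C:1]1=[CH:3]CCCC1=O>>CO[C@:1]12C(=O)CCC[C@H:3]1[C:7](C#N)=[N:9][O:8]2`

`Br[C:7]#[N+:9][O-:8].CO[C:1]1=[CH:3]CCCC1=O>>CO[C@@:1]12C(=O)CCC[C@@H:3]1[C:7](Br)=[N:9][O:8]2`

Each of the two reactions drawn here, read from left to right, is a 1,3-dipolar cycloaddition of a nitrile oxide to an alkene.

Same in the cyano member and the bromo member: the alkene, `CO[C:1]1=[CH:3]CCCC1=O`. It's a cyclohexenone, a six-membered carbon ring with a ketone, and the methoxy group sits on C1, the ring carbon next to the ketone carbon. C1 and C3 carry the ring's carbon-carbon double bond, and C3 has one hydrogen. Also the same: the three-atom chain of the nitrile oxide, C7, N9, O8, with C7-N9 drawn triple, a formal plus on N9 and a formal minus on O8.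

Two bonds form in each reaction: C7-C3 and O8-C1. No bond breaks outright as drawn. C3-C1 drops to a single bond, and C7-N9 is double in the product.

The one change is the group on C7. The cyano member has a cyano group there, `N#C[C:7]#[N+:9][O-:8]`, and the bromo member has a bromine atom, `[O-:8][N+:9]#[C:7]Br`. That group sits directly on a reacting atom, the carbon of the new bond C7-C3, and it stays on C7 in the product.

The products are `CO[C@@:1]12[O:8][N:9]=[C:7](C#N)[C@@H:3]1CCCC2=O` for the cyano member and `CO[C@:1]12[O:8][N:9]=[C:7](Br)[C@H:3]1CCCC2=O` for the bromo member. Each is a bicycle: the six-membered ring shares C1-C3 with a new five-membered isoxazoline ring of C1, C3, C7, N9 and O8. C1 now holds the methoxy group and O8, and the ketone is untouched.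

Which barrier is the lower is said only for gaps over 1.0 kcal/mol; the kind of energy and the medium stay the same throughout: electronic energy, in the gas phase; for either member a barrier is the height above the separated molecules; both levels are asked on one set of geometries, optimised at B3LYP-D3(BJ)/def2-SVP.

At M06-2X/def2-TZVP the calculation gives 12.4 kcal/mol for the cyano member and 10.0 kcal/mol for the bromo member: the bromo member has the lower one, by 2.4 kcal/mol.

At ωB97M-V/def2-TZVP one finds a barrier of 9.8 kcal/mol for the cyano member and of 7.5 kcal/mol for the bromo member: the bromo member has the lower one, by 2.3 kcal/mol.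

With the change of level the cyano member's barrier moves by -2.6 kcal/mol and the bromo member's by -2.5 kcal/mol: the gap (the bromo member's barrier less the cyano member's) goes from -2.4 kcal/mol to -2.3 kcal/mol and so moves by 0.1 kcal/mol.

With 865 pairs of 961 reactions of this class counted, the median size of a barrier's move is 3.1 kcal/mol, that of a gap's move 0.2 kcal/mol; 0.6 kcal/mol or less holds for eight of ten gaps; where the gap is called at M06-2X/def2-TZVP, in 479 pairs, the order holds at ωB97M-V/def2-TZVP in 462, turns in none and is too close to call in 17; the count holds this pair too.

Where a further pair of the class comes in, the gap at M06-2X/def2-TZVP carries over to ωB97M-V/def2-TZVP as it is, within 0.6 kcal/mol in eight cases of ten; a single barrier is another matter: its median move, 3.1 kcal/mol, is at least twice the gap's, 0.2 kcal/mol; these numbers leave aside how near either level comes to the truth.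

This pair's gap moves by 0.1 kcal/mol, within the 0.6 kcal/mol that eight of ten keep; the order of the two holds, with the bromo member the lower at M06-2X/def2-TZVP as at ωB97M-V/def2-TZVP.

How often such an estimate holds was counted on some computed cases of the class; for further cases it may hold less often.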